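`CCOC(=O)[c:7]1[cH:10]cc[c:11]([O:1][CH2:4][CH:2]=[CH2:8])[cH:3]1`

A: C3-C8 forms and O1-C4 breaks, and those are the only two bonds made or lost. The allyl group leaves O1 from its C4 end and reaches C3 through C8.

B: And the bonds that remain?

A: C11-O1 rises to a double bond, and so does C4-C2, while C2-C8 drops to a single bond. In the ring, C3-C11 and C7-C3 drop to single bonds and C10-C7 rises to a double bond. C3 ends up as a ring carbon carrying one hydrogen and the new chain. The ester group stays on C7 throughout.

B: Where do the structures come from?

A: The saddle point and the minima on both sides were optimised at B3LYP-D3(BJ)/def2-SVP in the gas phase. Every other level here is a single point on those geometries. At the saddle point, six of the eight labelled atoms form a ring of boat shape, and a bond that changes lies outside it.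

B: Then these questions are open. How high is the barrier at each level, and how far apart do the numbers lie? What happens to the reaction energy?

A: Shifts come before barriers. What follows is electronic energy at B3LYP-D3(BJ)/def2-SVP in the gas phase wherever nothing else is named, with each barrier counted from the reactant at its lowest located minimum.

B: Which level do we take up next?

A: The same functional with another basis set. Going from B3LYP-D3(BJ)/def2-SVP to B3LYP-D3(BJ)/6-31G(d)//B3LYP-D3(BJ)/def2-SVP, in electronic energy in the gas phase, lowers the barrier, counted from the reactant at its lowest located minimum, by 1.6 kcal/mol.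

B: And another functional?

A: Here the basis set changes as well. Going from B3LYP-D3(BJ)/def2-SVP to PBE0-D3(BJ)/def2-TZVP//B3LYP-D3(BJ)/def2-SVP, in electronic energy in the gas phase, raises the barrier, counted from the reactant at its lowest located minimum, by 2.1 kcal/mol.

B: The third functional comes with two basis sets.

A: Take them one at a time. Going from B3LYP-D3(BJ)/def2-SVP to ωB97X-D/6-311+G(d,p)//B3LYP-D3(BJ)/def2-SVP, in electronic energy in the gas phase, raises the barrier, counted from the reactant at its lowest located minimum, by 5.1 kcal/mol. With the other basis set, going from B3LYP-D3(BJ)/def2-SVP to ωB97X-D/def2-TZVP//B3LYP-D3(BJ)/def2-SVP, in electronic energy in the gas phase, raises the barrier, counted from the reactant at its lowest located minimum, by 6.7 kcal/mol.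

B: Now the barriers themselves, in that order, with the geometry's own level at the head.

A: On the geometries optimised at B3LYP-D3(BJ)/def2-SVP, the saddle point's and those of the minima on both sides, the barrier in electronic energy above the reactant at its lowest located minimum in the gas phase comes to 36.9 kcal/mol at B3LYP-D3(BJ)/def2-SVP, 35.3 kcal/mol at B3LYP-D3(BJ)/6-31G(d), 39.0 kcal/mol at PBE0-D3(BJ)/def2-TZVP, 42.0 kcal/mol at ωB97X-D/6-311+G(d,p) and 43.6 kcal/mol at ωB97X-D/def2-TZVP.

B: And the reaction energies, from `C=CCOc1cccc(C(=O)OCC)c1` to `C=CC[C@@H]1C(=O)C=CC=C1C(=O)OCC`?

A: The geometry's own level brings a 10.8 kcal/mol reaction energy in electronic energy between the separate, relaxed molecules of the two sides at B3LYP-D3(BJ)/def2-SVP in the gas phase. With the other basis set for that functional comes a 9.8 kcal/mol reaction energy in electronic energy between the separate, relaxed molecules of the two sides at B3LYP-D3(BJ)/6-31G(d)//B3LYP-D3(BJ)/def2-SVP in the gas phase. The second functional brings a 10.6 kcal/mol reaction energy in electronic energy between the separate, relaxed molecules of the two sides at PBE0-D3(BJ)/def2-TZVP//B3LYP-D3(BJ)/def2-SVP in the gas phase. For the third functional, one basis set brings a 7.5 kcal/mol reaction energy in electronic energy between the separate, relaxed molecules of the two sides at ωB97X-D/6-311+G(d,p)//B3LYP-D3(BJ)/def2-SVP in the gas phase. Its other basis set brings a 9.3 kcal/mol reaction energy in electronic energy between the separate, relaxed molecules of the two sides at ωB97X-D/def2-TZVP//B3LYP-D3(BJ)/def2-SVP in the gas phase.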